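`Fc1cc(F)cc([C:5]#[N+:2][S-:1])c1.FC(F)(F)[C:4]#[CH:7]`

Note to self: one saddle point, several levels, so keep the numbers straight. Start with the drawn atoms. C5 carries an aryl ring with two fluorine atoms and is triply bonded to N2. N2 carries S1, and the formal charges are plus on N2, minus on S1. On the other partner, C4 carries the trifluoromethyl group, and C7, its neighbour across the triple bond, carries one hydrogen. The reaction as drawn: `Fc1cc(F)cc([C:5]#[N+:2][S-:1])c1.FC(F)(F)[C:4]#[CH:7]>>Fc1cc(F)cc(-[c:5]2[n:2][s:1][c:4](C(F)(F)F)[cH:7]2)c1`.

The step drawn here, read from left to right, is a 1,3-dipolar cycloaddition of a nitrile sulfide to an alkyne.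

Reading across to the right-hand side, two bonds form: C5-C7 and S1-C4. The carbon with the aryl ring ends up joined to the carbon with the hydrogen, and the sulfur ends up on the carbon with the trifluoromethyl group. The product as drawn holds a five-membered ring with sulfur and nitrogen side by side.

The saddle point and the minima on both sides were optimised at B3LYP-D3(BJ)/def2-SVP; every other level here is a single point on those geometries. How high is the barrier at each level? What does each other level do to it, in which direction and by how much? And what does the reaction energy come to?

For the bookkeeping, barriers are counted from the separated molecules; unless something else is named they are given in electronic energy, in the gas phase, at B3LYP-D3(BJ)/def2-SVP.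

The shifts come ahead of the barriers. Begin with the level whose name stands closest to the geometry's own. Going from B3LYP-D3(BJ)/def2-SVP to B3LYP/def2-SVP//B3LYP-D3(BJ)/def2-SVP, in electronic energy in the gas phase, raises the barrier, counted from the separated molecules, by 6.8 kcal/mol. Next, a new functional with a new basis set. Going from B3LYP-D3(BJ)/def2-SVP to M06-2X/6-31G(d)//B3LYP-D3(BJ)/def2-SVP, in electronic energy in the gas phase, raises the barrier, counted from the separated molecules, by 3.5 kcal/mol. The same functional on the other basis set comes next. Going from B3LYP-D3(BJ)/def2-SVP to M06-2X/def2-TZVP//B3LYP-D3(BJ)/def2-SVP, in electronic energy in the gas phase, raises the barrier, counted from the separated molecules, by 4.8 kcal/mol. The last entry is a further functional on that basis set. Going from B3LYP-D3(BJ)/def2-SVP to ωB97X-D/def2-TZVP//B3LYP-D3(BJ)/def2-SVP, in electronic energy in the gas phase, raises the barrier, counted from the separated molecules, by 5.9 kcal/mol.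

Now the barriers themselves, in that same order, with the geometry's own level at the head of the list. On the geometries optimised at B3LYP-D3(BJ)/def2-SVP, the saddle point's and those of the minima on both sides, the barrier in electronic energy above the separated molecules in the gas phase comes to 4.4 kcal/mol at B3LYP-D3(BJ)/def2-SVP, 11.3 kcal/mol at B3LYP/def2-SVP, 7.9 kcal/mol at M06-2X/6-31G(d), 9.2 kcal/mol at M06-2X/def2-TZVP and 10.3 kcal/mol at ωB97X-D/def2-TZVP.

Now the other end of the step, product against reactants, in the same order of levels. The geometry's own level opens the list, and the step comes out with a reaction energy of -85.8 kcal/mol in electronic energy between the separate, relaxed molecules of the two sides at B3LYP-D3(BJ)/def2-SVP in the gas phase. Next the calculation has a reaction energy of -78.4 kcal/mol in electronic energy between the separate, relaxed molecules of the two sides at B3LYP/def2-SVP//B3LYP-D3(BJ)/def2-SVP in the gas phase. The pair sharing a functional give a reaction energy of -88.8 kcal/mol in electronic energy between the separate, relaxed molecules of the two sides at M06-2X/6-31G(d)//B3LYP-D3(BJ)/def2-SVP in the gas phase and a reaction energy of -86.2 kcal/mol in electronic energy between the separate, relaxed molecules of the two sides at M06-2X/def2-TZVP//B3LYP-D3(BJ)/def2-SVP in the gas phase. The list closes with a reaction energy of -90.1 kcal/mol in electronic energy between the separate, relaxed molecules of the two sides at ωB97X-D/def2-TZVP//B3LYP-D3(BJ)/def2-SVP in the gas phase.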